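Exam question: in the step `C[BH-:6](C)[N+:3](c1ccc(Br)cc1)=[CH2:5]>>C[B:6](C)[N:3](c1ccc(Br)cc1)[CH3:5]`, which bonds change between the named atoms, and what barrier belongs to this step and to a further step of its class? The bond H6-C5 has to be made and the bond B6-H6 has to be broken. As drawn, from left to right, this step is a hydride shift from boron to carbon in the Lewis adduct of a borane and an imine. The step starts from the Lewis adduct of the borane and the imine, and the B-N bond stays; the saddle point and the path are computed here for that adduct alone, in the gas phase. In the reactant, B6 carries two methyl groups and H6, and it is bonded to N3. B6 bears a formal negative charge and N3 a formal positive charge. N3 has three neighbours: B6, C5 through a double bond, and a phenyl ring with a bromine atom para to N3. C5 is a methylene end with two hydrogens. H6 passes from B6 to C5, and C5-N3 drops to a single bond. In the product, C5 is a methyl group on N3, with H6 as its third hydrogen. B6 has three neighbours, its two methyl groups and N3. Neither B6 nor N3 bears a formal charge in the product. A solvent model enters by single points alone, on the geometries optimised in the gas phase; as its zero a barrier has the reactant at its lowest located minimum; one level serves throughout, B3LYP-D3(BJ)/def2-SVP, and the energies are electronic. The barrier of this step is 24.9 kcal/mol in the gas phase, 26.8 kcal/mol in a conductor-like polarizable continuum model of acetonitrile, and the shift is +1.9 kcal/mol. With 108 steps of this class counted, a median shift of +2.7 kcal/mol is found, and a span of +1.9 kcal/mol to +3.3 kcal/mol for eight of ten; this step belongs to those counted and lies at the lower edge of that span. With a further step of the class in view, to get the barrier in the conductor-like model of acetonitrile, add 2.7 kcal/mol to the one in the gas phase; the margin on that is 0.8 kcal/mol (so far does the span reach from its median); such a margin leaves the continuum model's own error aside. With this step's own numbers the rule reads 24.9 kcal/mol plus 2.7 kcal/mol, or 27.6 kcal/mol, and the calculation in the conductor-like model of acetonitrile has 26.8 kcal/mol, so that 0.8 kcal/mol lies between the two, inside the margin; without the 2.7 kcal/mol of the rule the gap is 1.9 kcal/mol.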